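Which bonds have to be made and broken in `CN(C)C(=O)[C:9]#[N+:3][S-:6].CS[CH:1]=[CH2:5]>>CS[C@H:1]1[C:9](C(=O)N(C)C)=[N:3][S:6][CH2:5]1`? As drawn, from left to right, this step is a 1,3-dipolar cycloaddition of a nitrile sulfide to an alkene.

You make two bonds, C9-C1 and S6-C5, and you break none outright. What else changes? C9-N3 is a triple bond in the drawing on the left and a double bond on the right, and C1-C5 drops to a single bond.

Now look at each partner in turn. What is the first molecule? Its chain runs from the dimethylamide group through C9 and N3 to S6. C9 carries the carbonyl carbon of that amide and is triple-bonded to N3. N3 bears a formal positive charge, and S6 bears a formal negative charge. S6 is a terminal atom, joined to N3 alone.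

And the second molecule? It is an alkene with two different ends. C1 bears one hydrogen and the methylthio group, attached through its sulfur. C5 is a methylene end, with two hydrogens and no other substituent.

Which end meets which atom? As drawn, C1, the carbon with the methylthio group, binds C9, the carbon with the amide. C5, the methylene end, binds the terminal atom S6.

What do you get? The two new bonds close a five-membered ring of C1, C9, N3, S6 and C5, and the formal charges are gone. C1 is now a stereocentre, drawn with one defined configuration, and it keeps its hydrogen and its methylthio group. C9 keeps the amide outside the ring.

In this class two molecules meet at the saddle point; level, geometries and harmonic frequencies: B3LYP-D3(BJ)/def2-SVP, gas phase; both barriers count from the separated molecules. The energy that vibrations keep at absolute zero, the zero-point energy, differs between starting point and saddle point: that difference is added. In electronic energy 2.4 kcal/mol, with zero-point energy 3.5 kcal/mol: this reaction's correction comes to +1.1 kcal/mol. Over 491 counted reactions of the class: a median of +1.0 kcal/mol, +0.7 kcal/mol to +1.3 kcal/mol for four in five. What to try on a further reaction of the class: add 1.0 kcal/mol, allow a margin of 0.3 kcal/mol; at least four cases in five stayed inside that. This reaction's own sum, 3.4 kcal/mol, misses the computed 3.5 kcal/mol by 0.1 kcal/mol: inside the margin.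

How often such an estimate holds was counted on some computed cases of the class; for further cases it may hold less often.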